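In `C[C:9]1=[CH:3][S:7][C:5](C)(C)[CH:8]=[CH:4]1>>C/[C:9]([CH:3]=[S:7])=[CH:4]/[CH:8]=[C:5](C)C` one bond has to break, S7-C5, and no new bond forms. The ring of the reactant, counted through S7, C3, C9, C4, C8 and C5, has six atoms, and cutting S7-C5 leaves a chain of those six atoms. What else must change along that chain? S7-C3 rises to a double bond. C5-C8 rises to a double bond, and C4-C9 does as well. C8-C4 drops to a single bond, and C9-C3 drops to a single bond. On the right of the arrow, S7 is the sulfur of a thiocarbonyl group at C3, C4-C9 is the middle double bond of the chain, and C5 carries its two methyl groups at the end of a double bond to C8.

As drawn, from left to right, this step is a six-electron ring opening of a 2H-thiopyran, in which the bond from sulfur to the saturated ring carbon breaks, to an open-chain thiocarbonyl compound with a cis middle double bond.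

The saddle point of this step and the minima on both sides were optimised at B3LYP-D3(BJ)/def2-SVP. Every other level named below is a single point on those geometries. Three questions are open. How high is the barrier at the level of the geometries themselves? What do PBE0-D3(BJ)/def2-SVP and M06-2X/def2-TZVP give for this saddle point? And how far does each of those two values stand from the barrier of the optimisation?

Here the level is B3LYP-D3(BJ)/def2-SVP in the gas phase, energies are told in electronic energy and a barrier is measured from the reactant at its lowest located minimum, save where something else is named. The ring opens over a 24.2 kcal/mol barrier in electronic energy above the reactant at its lowest located minimum at B3LYP-D3(BJ)/def2-SVP in the gas phase.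

The first single point on these structures comes out with a 28.3 kcal/mol barrier in electronic energy above the reactant at its lowest located minimum at PBE0-D3(BJ)/def2-SVP//B3LYP-D3(BJ)/def2-SVP in the gas phase. The second single point comes out with a 31.0 kcal/mol barrier in electronic energy above the reactant at its lowest located minimum at M06-2X/def2-TZVP//B3LYP-D3(BJ)/def2-SVP in the gas phase.

Where does the open chain `CC(C)=C/C=C(/C)C=S` lie against the ring `CC1=CSC(C)(C)C=C1`? The two optimised minima carry a reaction energy of 10.2 kcal/mol in electronic energy between the reactant and the product, each at its lowest located minimum at B3LYP-D3(BJ)/def2-SVP in the gas phase. In the order used for the barriers, next comes a reaction energy of 14.8 kcal/mol in electronic energy between the reactant and the product, each at its lowest located minimum at PBE0-D3(BJ)/def2-SVP//B3LYP-D3(BJ)/def2-SVP in the gas phase. The remaining value is a reaction energy of 14.6 kcal/mol in electronic energy between the reactant and the product, each at its lowest located minimum at M06-2X/def2-TZVP//B3LYP-D3(BJ)/def2-SVP in the gas phase.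

That leaves the third question, the distance of each single-point barrier from the barrier of the optimisation. Going from B3LYP-D3(BJ)/def2-SVP to PBE0-D3(BJ)/def2-SVP//B3LYP-D3(BJ)/def2-SVP, in electronic energy in the gas phase, raises the barrier, counted from the reactant at its lowest located minimum, by 4.1 kcal/mol. In the same terms, going from B3LYP-D3(BJ)/def2-SVP to M06-2X/def2-TZVP//B3LYP-D3(BJ)/def2-SVP, in electronic energy in the gas phase, raises the barrier, counted from the reactant at its lowest located minimum, by 6.8 kcal/mol.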